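Notes to self, one step worth keeping: `[H]/N=C/[CH:6]([NH2:5])[CH2:8]C.C[C:2]#[CH:7]>>[H]/N=C/[CH:6]=[N:5]/[H].C[C:2](=[CH2:7])[CH2:8]C`.

At first sight the forecaster thought of a six-membered group transfer of the ene type, with a carbon-carbon sigma bond migrating in the place of a hydrogen.

Back to the drawing for a moment, to get the atoms straight. Partner A is `[H]/N=C/[CH:6]([NH2:5])[CH2:8]C`, which bears N5, C6, C8 and H5, and partner B is `[CH:7]#[C:2]C`, which bears C2 and C7. In partner A, C6 carries the amine nitrogen N5, an imine carbon and the ethyl group, which is attached through C8. H5 sits on N5. Partner B has the triple bond C2-C7, with a methyl group on C2 and a hydrogen on C7. Reading across the arrow, C7-H5 forms, C8-C2 forms, H5-N5 breaks and C8-C6 breaks. C6-N5 rises to a double bond, and the triple bond C2-C7 becomes a double bond. So H5 ends up on the terminal carbon C7 and the ethyl group ends up on C2. One product has two imine groups joined carbon to carbon. The other is an alkene with a methyl and an ethyl group on C2 and two hydrogens on C7. The reacting atoms form a ring of six atoms at the transition state. Going round it: H5 to N5, N5 to C6, C6 to C8, C8 to C2, C2 to C7, C7 back to H5. Two links of that ring form, two break and two only change their order.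

The forecaster reasoned that a carbon-carbon sigma bond in such a frame would be far harder to break than a bond to hydrogen. It pictured C8 partly bonded to two carbons at once, with poor orbital overlap. It concluded that alkyl transfer would sit much higher than its hydrogen analogues. The forecaster argued that the bonds lost and the bonds gained would roughly cancel, and it concluded that nothing would pull the transition state early. It expected a transition state that would be central, with the hydrogen transfer somewhat more advanced than the carbon migration. It guessed one figure for the barrier and one length each for H5-N5 and C7-H5.

Now the calculation, starting with the climb. Unless something else is named, an energy here is an electronic energy at ωB97M-V/def2-TZVP on geometries from B3LYP-D3(BJ)/def2-SVP in the gas phase, and a barrier is counted from the complex of the two partners. How high is the top of the path? With the saddle point and the minima on both sides kept as optimised at B3LYP-D3(BJ)/def2-SVP, the barrier in electronic energy above the complex of the two partners in the gas phase comes to 86.1 kcal/mol at B3LYP-D3(BJ)/def2-SVP, 97.3 kcal/mol at M06-2X/def2-TZVP and 98.9 kcal/mol at ωB97M-V/def2-TZVP. The blind forecast of 55.0 kcal/mol for the barrier in electronic energy above the complex of the two partners at ωB97M-V/def2-TZVP//B3LYP-D3(BJ)/def2-SVP in the gas phase was 43.9 kcal/mol too low. Across the whole step comes a reaction energy of -18.7 kcal/mol in electronic energy between the minima at the two ends of the path at ωB97M-V/def2-TZVP//B3LYP-D3(BJ)/def2-SVP in the gas phase. At this level and between these minima, the step runs further downhill than the forecaster expected in guessing that the bonds lost and gained would roughly cancel.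

Next, the frontier orbitals of the two partners. Partner A offers the HOMO of partner A at -6.6 eV at B3LYP-D3(BJ)/def2-SVP and the LUMO of partner A at -0.2 eV at B3LYP-D3(BJ)/def2-SVP. Partner B offers the HOMO of partner B at -7.3 eV at B3LYP-D3(BJ)/def2-SVP and the LUMO of partner B at 1.3 eV at B3LYP-D3(BJ)/def2-SVP. Which filled orbital sits nearer the empty orbital of the other partner? The gap from the HOMO of partner B to the LUMO of partner A at B3LYP-D3(BJ)/def2-SVP, 7.1 eV, is smaller than the gap from the HOMO of partner A to the LUMO of partner B at B3LYP-D3(BJ)/def2-SVP, 7.9 eV.

Back to the ring, and to the hydrogen on its way across. Take H5-N5: the calculation has an H5-N5 distance of 1.02 Å at the reactant end of the path and then an H5-N5 distance of 1.16 Å at the transition state. The forecast of 1.30 Å for H5-N5 was 0.14 Å too long. On the receiving side, the optimised structures have a C7-H5 distance of 1.09 Å at the product end of the path and a C7-H5 distance of 1.47 Å at the transition state. The forecast of 1.45 Å for C7-H5 was 0.02 Å too short, which counts as a hit. The atom that changes partners on the carbon side is C8. For C8-C6 there is a C8-C6 distance of 1.54 Å at the reactant end of the path and then a C8-C6 distance of 2.40 Å at the transition state. For C8-C2 there is a C8-C2 distance of 2.36 Å and then a C8-C2 distance of 1.51 Å at the product end of the path.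

Distances give only the geometry, and the bonding needs a second measure. The bond orders are of Wiberg's kind, in the IAO basis and the charges are IAO charges, at B3LYP-D3(BJ)/def2-SVP. Start with the two new bonds: the bond order of C8-C2 at the transition state, 0.38, is larger than that of C7-H5, 0.30. The two bonds on their way out come next: the bond order of C8-C6 at the transition state, 0.37, is smaller than that of H5-N5, 0.60. The remaining two ring bonds carry a C6-N5 bond order of 1.38 at the transition state and a C2-C7 bond order of 2.39.

Which way does charge go? N5 carries a charge of -0.55 e on N5 at the reactant end of the path and then a charge of -0.42 e on N5 at the transition state. H5 carries a charge of 0.23 e on H5 at the reactant end of the path and then a charge of 0.23 e on H5 at the transition state. C8 carries a charge of -0.24 e on C8 at the reactant end of the path and then a charge of -0.32 e on C8 at the transition state. C7 carries a charge of -0.25 e on C7 at the reactant end of the path and then a charge of -0.33 e on C7 at the transition state. Per partner, partner A has given up 0.09 e of charge at the transition state, and partner B has taken up 0.09 e of charge at the transition state.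

Final question for these notes: how far has each bond come at the top of the path? For the two bonds that form, C7-H5 stands at 32% of its change in bond order at the transition state, and C8-C2 stands at 38% of its change in bond order. For the two that break, H5-N5 stands at 36% of its change in bond order, and C8-C6 stands at 62% of its change in bond order. Pair by pair, at the transition state, H5-N5 and C7-H5 are about equally far along. C8-C6 is further along than H5-N5 at the transition state. The forecast that the hydrogen transfer would be somewhat more advanced than the carbon migration does not hold. Along the path the bonds change in one stage. The four forming and breaking bonds have made 42% of their change in bond order on average at the transition state. The blind forecast that the transition state would be central holds: the transition state is central.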